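`C[C:7]([CH3:2])=[CH:8]/[C:1](C)=[N:4]/c1ccc(Cl)cc1>>C[C:7](=[CH2:2])/[CH:8]=[C:1](/C)[NH:4]c1ccc(Cl)cc1`

`CCC/[N:4]=[C:1](\C)[CH:8]=[C:7](C)[CH3:2]>>CCC[NH:4]/[C:1](C)=[CH:8]\[C:7](C)=[CH2:2]`

The two reactions drawn here belong to one class: read from left to right, each is a [1,5] sigmatropic shift of hydrogen from a methyl group, cis to the imine carbon and facing the lone pair of nitrogen, to the nitrogen of a 1-azadiene, giving a dienamine.

The single change sits on N4: the 4-chlorophenyl member carries a 4-chlorophenyl ring there, the propyl member a propyl group, and the rest of the two reactants is drawn alike. In the ring, the chlorine stands para to the carbon attached to N4. Now the common skeleton. N4 is double-bonded to C1, C1 bears a methyl group and is joined to C8, and C8, with one hydrogen of its own, is double-bonded to C7. C7 bears two methyl groups. One of them is the reacting one: its carbon is C2, and H2 is the hydrogen that shifts. In both members one bond forms and one breaks: H2-N4 forms and H2-C2 breaks. N4 is therefore a reacting atom, and the changed group stands directly on it. The skeleton rearranges in the same step: C2-C7 rises to a double bond, C7-C8 drops to a single bond, C8-C1 rises to a double bond, and C1-N4 drops to a single bond. In each product N4 holds the former H2, its own group and C1, and C2 is a methylene end on C7.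

No lower barrier is named where the two lie within 1.0 kcal/mol; the numbers compared are barriers at B3LYP-D3(BJ)/def2-SVP in the gas phase; the zero of both barriers is the reactant at its lowest located minimum; the geometries come from B3LYP-D3(BJ)/def2-SVP for both kinds of energy, the harmonic frequencies from the same level; for the free energies every molecule counts as an ideal gas at 1 atm and 298.15 K.

In electronic energy the calculation gives 24.9 kcal/mol for the 4-chlorophenyl member and 23.6 kcal/mol for the propyl member: the two lie 1.3 kcal/mol apart, and the propyl member has the lower barrier.

The barriers in free energy are 23.0 kcal/mol for the 4-chlorophenyl member and 22.3 kcal/mol for the propyl member: the two lie 0.7 kcal/mol apart, too close to call.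

From electronic energy to free energy the 4-chlorophenyl member's barrier moves by -1.9 kcal/mol and the propyl member's by -1.3 kcal/mol: the gap (the propyl member's barrier less the 4-chlorophenyl member's) goes from -1.3 kcal/mol to -0.7 kcal/mol and so moves by 0.6 kcal/mol.

Among 188 counted pairs that 146 reactions of the class form, a gap moves by 0.3 kcal/mol in the median where a barrier moves by 1.9 kcal/mol (sizes alone), and by 0.7 kcal/mol or less in eight pairs of ten; of the 106 pairs with a called gap in electronic energy the order is the same in free energy for 91, the other way round for none and too close to call for 15; the class's count takes in this pair too.

As for a further pair of this class, what the gap is in electronic energy serves as the estimate in free energy, and eight of ten stay within 0.7 kcal/mol of that; a barrier by itself moves by 1.9 kcal/mol in the median, at least twice as far as a gap (0.3 kcal/mol); the 0.7 kcal/mol comes from the spread of the gaps' moves and says nothing of the error of the harmonic treatment.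

This pair's own move of the gap, 0.6 kcal/mol, lies within the 0.7 kcal/mol that covers eight cases of ten; and the order that is called in electronic energy cannot be called in free energy.

How often such an estimate holds was counted on some computed cases of the class; for further cases it may hold less often.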